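In the drawing `CC[C:3]#[N+:9][CH2-:8].C1CC1[CH:1]=[CH2:7]>>CC[C:3]1=[N:9][CH2:8][CH2:7][C@H:1]1C1CC1`, an ethyl group sits on C3 and a cyclopropyl group sits on C1. As drawn, from left to right, this step is a 1,3-dipolar cycloaddition of a nitrile ylide to an alkene. The nitrile ylide is a chain of three atoms: C3 is triple-bonded to N9, N9 bears the positive formal charge, and C8 is a methylene carbon with the negative formal charge. The alkene has a vinyl unit on a three-membered carbon ring: C1 carries the ring and one hydrogen, and C7 is the methylene end. Two bonds form: C3-C1 is a new bond between one end of the chain and the substituted alkene carbon, and C8-C7 is a new bond between the other end of the chain and the methylene end. C1-C7 drops to a single bond. The product is a neutral five-membered ring made of C3, N9, C8, C7 and C1, in which C3 and N9 share a double bond. C1 is drawn there with a defined configuration. The level is B3LYP-D3(BJ)/def2-SVP throughout, and the kind of energy is electronic; the geometries are those optimised in the gas phase, and a solvent model enters by single-point energies on them; a barrier is counted from the separated molecules. This step's barrier stands at 4.1 kcal/mol in the gas phase and at 6.2 kcal/mol in a conductor-like polarizable continuum model of acetonitrile, a shift of +2.1 kcal/mol with the change of medium. Among the steps counted for the class, 166 in all, eight of ten shifts lie from +0.8 kcal/mol to +2.7 kcal/mol, around a median of +1.8 kcal/mol; this step belongs to those counted and lies within that span. If a further step of this class is in question, to get the barrier in the conductor-like model of acetonitrile, add 1.8 kcal/mol to the one in the gas phase, plus or minus 1.0 kcal/mol, the span's greatest distance from the median; the margin speaks of the shift alone and leaves open whether the continuum model is right; the margin of this class is larger than half of its median shift (1.0 kcal/mol against 1.8 kcal/mol): in eight of ten counted steps the barrier shifts the same way, by +0.8 kcal/mol at one end and +2.7 kcal/mol at the other. On the present step 4.1 kcal/mol plus 1.8 kcal/mol comes out at 5.9 kcal/mol; the barrier computed in the conductor-like model of acetonitrile is 6.2 kcal/mol; the two lie 0.3 kcal/mol apart, inside the margin; with nothing added the gap would be 2.1 kcal/mol.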